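`CC(=O)c1ccc([N:2]2[CH2:9][C:8]2(C#N)C#N)cc1`

What has to be made and broken at the bonds C8-C9 and N2-C9 in `CC(=O)c1ccc([N:2]2[CH2:9][C:8]2(C#N)C#N)cc1>>CC(=O)c1ccc([N+:2](=[CH2:9])[C-:8](C#N)C#N)cc1`?

The step drawn here, read from left to right, is a ring opening of an aziridine to an azomethine ylide.

What does the reactant hold? The reactant `CC(=O)c1ccc([N:2]2[CH2:9][C:8]2(C#N)C#N)cc1` contains a three-membered ring of one nitrogen and two carbons. N2 is the ring nitrogen. Outside the ring it bears a benzene ring, and that benzene ring carries an acetyl group para to N2. C9 is the methylene carbon of the ring, with its two hydrogens. C8 is the third ring member; it has no hydrogen and bears two cyano groups.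

Which bond is lost? C8-C9, the ring bond between the methylene carbon and the carbon with the two cyano groups, breaks. It is the one bond that breaks in this step, and no bond forms between atoms that were apart.

Which bond changes its order? N2-C9, a single bond in the ring, rises to a double bond. N2 keeps its bond to C8 and its bond to the benzene ring, both drawn single on each side of the reaction.

What is new in the product `[CH2:9]=[N+:2](c1ccc(C(C)=O)cc1)[C-:8](C#N)C#N`? The ring is gone, and an open chain runs from C9 through N2 to C8. N2 bears a formal positive charge. C8 bears a formal negative charge and still holds both cyano groups. C9 is a methylene end. The two formal charges cancel, and the molecule is neutral overall.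

What stays as it was? The acetyl group, the benzene ring and the cyano groups are drawn alike on both sides, and every hydrogen stays on its carbon.

Counted from the reactant at its lowest located minimum: electronic energies, gas phase, geometries from B3LYP-D3(BJ)/def2-SVP throughout.

Between B3LYP-D3(BJ)/def2-SVP and B3LYP-D3(BJ)/def2-TZVP this step's barrier moves by +0.5 kcal/mol: from 24.7 kcal/mol to 25.2 kcal/mol.

Eight of ten of the 57 steps of its class computed alike show a move between 0.0 kcal/mol and +0.6 kcal/mol, with a median of +0.6 kcal/mol: this step lies inside that span.

Add the class's median to a barrier at B3LYP-D3(BJ)/def2-SVP: in eight of ten or more of these steps the sum lay within 0.6 kcal/mol of the barrier at B3LYP-D3(BJ)/def2-TZVP; on a next step of the class allow for as much.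

This step's own sum, 25.3 kcal/mol, misses its barrier at B3LYP-D3(BJ)/def2-TZVP by 0.1 kcal/mol: within the allowance. On the same geometries the more reliable ωB97M-V/def2-TZVP gives this step a barrier of 32.9 kcal/mol.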